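`C[C:7]#[N+:9][CH2-:3].C[C:1]#[C:5]c1ccccc1Cl`

C7-C1 and C3-C5 are the bonds you have to find in `C[C:7]#[N+:9][CH2-:3].C[C:1]#[C:5]c1ccccc1Cl>>C[C:7]1=[N:9][CH2:3][C:5](c2ccccc2Cl)=[C:1]1C`. The step drawn here, read from left to right, is a 1,3-dipolar cycloaddition of a nitrile ylide to an alkyne. What do you have on the left? Two molecules. The nitrile ylide `[CH2-:3][N+:9]#[C:7]C` has C3, a methylene end with a formal negative charge, bonded to N9, which carries a formal positive charge. N9 is joined by a triple bond to C7, and C7 bears a methyl group. The alkyne `C[C:1]#[C:5]c1ccccc1Cl` has a methyl group on C1 and a phenyl ring on C5, with chlorine on the ring carbon beside the one bonded to C5. And on the right? The product `C[C:7]1=[N:9][CH2:3][C:5](c2ccccc2Cl)=[C:1]1C` holds a five-membered ring with one nitrogen, and it carries no formal charges. Where are the new bonds? C7-C1 forms between the two carbons that bear methyl groups, and C3-C5 forms between the methylene carbon and the carbon that bears the chlorinated ring. Which bonds are gone? None is lost outright, but C1-C5 drops to a double bond. You will also see that C7 and N9 are now drawn with a double bond between them.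

The energies are electronic, in the gas phase; by reaction energy is meant the difference between the separate, relaxed molecules of the two sides; the two levels differ in how the energy is computed, not in the structures: the geometries are those of B3LYP-D3(BJ)/def2-SVP. This step's reaction energy is -90.6 kcal/mol at B3LYP-D3(BJ)/def2-SVP and -95.2 kcal/mol at ωB97M-V/def2-TZVP, a shift of -4.6 kcal/mol. Within the class, over 296 counted steps, shifts run from -4.5 kcal/mol to -2.2 kcal/mol in eight cases of ten, with a median of -2.9 kcal/mol; among those counted, this step lies under that span. For a further step in this class, the reaction energy at ωB97M-V/def2-TZVP is estimated as the one at B3LYP-D3(BJ)/def2-SVP less 2.9 kcal/mol, usually to within 1.6 kcal/mol, as far as that span reaches from the median; it is the shift's spread that the margin measures: how near either level comes to the true value is another matter. Worked on this step, -90.6 kcal/mol less 2.9 kcal/mol makes -93.5 kcal/mol; the value computed at ωB97M-V/def2-TZVP is -95.2 kcal/mol; the two values lie 1.7 kcal/mol apart, outside the margin.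

How often such an estimate holds was counted on some computed cases of the class; for further cases it may hold less often.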